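Look at the groups on the reacting atoms in this drawing: `CCOc1ccc[c:8]([N+:6]#[C-:2])c1>>CCOc1ccc[c:8]([C:2]#[N:6])c1`. As drawn, from left to right, this step is a rearrangement of an isocyanide to a nitrile.

What do you see on the left? A benzene ring with two substituents. One is an ethoxy group, joined to the ring through its oxygen, and that oxygen bears an ethyl chain of two carbons. The other is the isocyano group, and it sits on ring carbon C8. Count round the ring from C8 and you find a single ring carbon, bearing a hydrogen, between C8 and the carbon that bears the oxygen: the two substituents stand meta to each other. C8 itself bears no hydrogen, and both of its ring neighbours bear one.

Which atom of the isocyano group touches the ring? Nitrogen: N6 is bonded to C8, and N6 carries a formal positive charge. C2 stands at the end of the group, bonded to N6 alone, with a formal negative charge. A triple bond joins N6 and C2.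

Which bonds change? Two: C8-N6 breaks, and C8-C2 forms. Three atoms take part, then: C8, N6 and C2.

And what is new on the right? C8 now bears C2, and N6 is the end atom of a cyano group, bonded to C2 alone. A triple bond joins these two atoms here as well, and the drawing carries no formal charges. The ethoxy group and the six ring atoms stand in the product as they stood in the reactant.

In this class one molecule passes through the saddle point; level, geometries and harmonic frequencies: B3LYP-D3(BJ)/def2-SVP, gas phase; both barriers count from the reactant at its lowest located minimum. Added here is the change in zero-point energy, the energy that a molecule's vibrations keep even at absolute zero. The barrier goes from 43.0 kcal/mol in electronic energy to 41.4 kcal/mol with zero-point energy: by -1.6 kcal/mol. Over 192 counted reactions of the class: a median of -1.6 kcal/mol, -1.8 kcal/mol to -1.6 kcal/mol for four in five. Taking 1.6 kcal/mol off the electronic barrier of each of these reactions gave the one with zero-point energy to within 0.2 kcal/mol in at least four cases in five: the margin to keep. Here: 41.4 kcal/mol with the median correction, 41.4 kcal/mol by the calculation: 0.0 kcal/mol apart, inside the margin.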